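When people quote the barrier of this step, which number do they mean?

Two bonds have to break in `CC(C)OC[C@@:6]1([F:7])[N:2]=[N:5]1>>CC(C)OC[C:6][F:7].[N:2]#[N:5]`: C6-N2 and C6-N5, the two links that tie C6 to the nitrogens. No bond is drawn as forming. N2-N5, drawn double in the ring, is drawn triple in the free dinitrogen, and C6 keeps F7 and its side chain with the ether oxygen. The starting molecule holds a three-membered ring, and the product carbon has lost both of its links to nitrogen. The step drawn here, read from left to right, is a loss of dinitrogen from a diazirine to a carbene.

Your question is a fair one: a single saddle point can be quoted as several numbers, all of them correct. How high does it stand above the reactant? How does that height move when the kind of energy changes, and when the method changes on the same geometries? Where does the step end up?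

What follows is electronic energy at ωB97M-V/def2-TZVP on geometries from B3LYP-D3(BJ)/def2-SVP in the gas phase wherever nothing else is named, with each barrier counted from the reactant at its lowest located minimum. On that basis the saddle point stands at a 37.0 kcal/mol barrier in electronic energy above the reactant at its lowest located minimum at ωB97M-V/def2-TZVP//B3LYP-D3(BJ)/def2-SVP in the gas phase.

Now walk through the kinds of energy, beginning from that bare electronic value. With zero-point energy included, the step carries a 34.5 kcal/mol barrier in electronic energy with zero-point energy above the reactant at its lowest located minimum at ωB97M-V/def2-TZVP//B3LYP-D3(BJ)/def2-SVP in the gas phase. The enthalpy of activation is the heat content of the saddle point minus that of the reactant at constant pressure, with vibrations and thermal motion included. For this step the calculation has a 34.9 kcal/mol barrier in enthalpy above the reactant at its lowest located minimum at ωB97M-V/def2-TZVP//B3LYP-D3(BJ)/def2-SVP in the gas phase. Free energy is the next kind, and it comes to a 34.1 kcal/mol barrier in free energy (harmonic, 1 atm) above the reactant at its lowest located minimum at ωB97M-V/def2-TZVP//B3LYP-D3(BJ)/def2-SVP in the gas phase. Under the other standard state the step has a 34.1 kcal/mol barrier in free energy (harmonic, 1 M) above the reactant at its lowest located minimum at ωB97M-V/def2-TZVP//B3LYP-D3(BJ)/def2-SVP in the gas phase. Low modes can be treated differently too, which gives a 34.2 kcal/mol barrier in free energy (low modes after Grimme, 1 atm) above the reactant at its lowest located minimum at ωB97M-V/def2-TZVP//B3LYP-D3(BJ)/def2-SVP in the gas phase. The same treatment under the other standard state gives a 34.2 kcal/mol barrier in free energy (low modes after Grimme, 1 M) above the reactant at its lowest located minimum at ωB97M-V/def2-TZVP//B3LYP-D3(BJ)/def2-SVP in the gas phase.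

That covers the kinds of energy; now the method. Keep to bare electronic energy and change the functional and basis set. Level after level on the same structures (the saddle point and the minima on both sides, from B3LYP-D3(BJ)/def2-SVP), the barrier in electronic energy above the reactant at its lowest located minimum in the gas phase reads 36.6 kcal/mol at B3LYP-D3(BJ)/def2-SVP, 32.1 kcal/mol at B3LYP-D3(BJ)/def2-TZVP, 39.4 kcal/mol at ωB97X-D/6-311+G(d,p), 38.3 kcal/mol at ωB97X-D/def2-TZVP and 37.0 kcal/mol at ωB97M-V/def2-TZVP. Each of these can be set against the level that produced the geometries. Taking them one by one, going from B3LYP-D3(BJ)/def2-SVP to B3LYP-D3(BJ)/def2-TZVP//B3LYP-D3(BJ)/def2-SVP, in electronic energy in the gas phase, lowers the barrier, counted from the reactant at its lowest located minimum, by 4.5 kcal/mol. Next, going from B3LYP-D3(BJ)/def2-SVP to ωB97X-D/6-311+G(d,p)//B3LYP-D3(BJ)/def2-SVP, in electronic energy in the gas phase, raises the barrier, counted from the reactant at its lowest located minimum, by 2.8 kcal/mol. And going from B3LYP-D3(BJ)/def2-SVP to ωB97X-D/def2-TZVP//B3LYP-D3(BJ)/def2-SVP, in electronic energy in the gas phase, raises the barrier, counted from the reactant at its lowest located minimum, by 1.7 kcal/mol.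

Where does the step lead, finally? The path ends with an 11.6 kcal/mol reaction energy in electronic energy between the minima at the two ends of the path at B3LYP-D3(BJ)/def2-SVP in the gas phase. The step shows a 5.8 kcal/mol reaction energy in electronic energy between the minima at the two ends of the path at ωB97M-V/def2-TZVP//B3LYP-D3(BJ)/def2-SVP in the gas phase.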